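In `COC(OC)[C:1]1=[CH:6][C@H:8]([B:4](C)C)[CH:9]=[CH:2]1>>COC(OC)[C:1]1=[CH:2][C@@H:9]([B:4](C)C)[CH:8]=[CH:6]1`, the bond B4-C8 has to break and the bond B4-C9 has to form. The ring has five carbon atoms, and one of them carries a carbon with two methoxy groups. Boron, with its two methyl groups, stands on C8 on the left and on C9 on the right. C8-C6 rises to a double bond and C2-C1 rises to a double bond, while C9-C2 drops to a single bond and C1-C6 drops to a single bond. The step drawn here, read from left to right, is a [1,5]-sigmatropic shift of a boryl group around a cyclopentadiene ring. The two sides of this step are mirror images of one molecule, which a drawing without stereo marks does not show: the step is degenerate.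

What has to be known before anyone quotes a height for this step? Which kind of energy, counted from where, and computed how? The terms have to be fixed in advance: energies are given in electronic energy at ωB97M-V/def2-TZVP//B3LYP-D3(BJ)/def2-SVP in the gas phase, unless something else is named, and a barrier is counted from the reactant at its lowest located minimum. What, then, is the height of the saddle point? The calculation places there a barrier in electronic energy above the reactant at its lowest located minimum at ωB97M-V/def2-TZVP//B3LYP-D3(BJ)/def2-SVP in the gas phase that comes to 4.0 kcal/mol.

That number is bare electronic energy, and a sceptic asks next about the vibrations of the molecule. Counting the zero-point energy, the step faces a barrier in electronic energy with zero-point energy above the reactant at its lowest located minimum at ωB97M-V/def2-TZVP//B3LYP-D3(BJ)/def2-SVP in the gas phase that comes to 3.9 kcal/mol. What about thermal terms? The enthalpy of activation is the difference in enthalpy between the saddle point and the reactant, with vibrational and thermal energy counted in alongside the electronic energy. Here the step has a barrier in enthalpy above the reactant at its lowest located minimum at ωB97M-V/def2-TZVP//B3LYP-D3(BJ)/def2-SVP in the gas phase that comes to 3.4 kcal/mol. Free energy is the next kind to test, and the harmonic treatment brings a barrier in free energy (harmonic, 1 atm) above the reactant at its lowest located minimum at ωB97M-V/def2-TZVP//B3LYP-D3(BJ)/def2-SVP in the gas phase that comes to 5.0 kcal/mol. The treatment of low modes is one more choice, and it brings a barrier in free energy (low modes after Grimme, 1 atm) above the reactant at its lowest located minimum at ωB97M-V/def2-TZVP//B3LYP-D3(BJ)/def2-SVP in the gas phase that comes to 4.6 kcal/mol. The standard state is the remaining choice: the harmonic treatment then stands at a barrier in free energy (harmonic, 1 M) above the reactant at its lowest located minimum at ωB97M-V/def2-TZVP//B3LYP-D3(BJ)/def2-SVP in the gas phase that comes to 5.0 kcal/mol, and the treatment of low modes at a barrier in free energy (low modes after Grimme, 1 M) above the reactant at its lowest located minimum at ωB97M-V/def2-TZVP//B3LYP-D3(BJ)/def2-SVP in the gas phase that comes to 4.6 kcal/mol.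

Does the height depend on the method? On the geometries optimised at B3LYP-D3(BJ)/def2-SVP, the saddle point's and those of the minima on both sides, the barrier in electronic energy above the reactant at its lowest located minimum in the gas phase comes to 4.2 kcal/mol at B3LYP-D3(BJ)/def2-SVP, 4.4 kcal/mol at B3LYP-D3(BJ)/6-31G(d), 3.1 kcal/mol at M06-2X/def2-TZVP, 1.5 kcal/mol at PBE0-D3(BJ)/def2-SVP and 4.0 kcal/mol at ωB97M-V/def2-TZVP. Each shift against the geometry's own level can be stated on its own. In electronic energy in the gas phase, the change from B3LYP-D3(BJ)/def2-SVP to B3LYP-D3(BJ)/6-31G(d)//B3LYP-D3(BJ)/def2-SVP moves the barrier, counted from the reactant at its lowest located minimum, by 0.2 kcal/mol, which counts as about the same. In electronic energy in the gas phase, the change from B3LYP-D3(BJ)/def2-SVP to M06-2X/def2-TZVP//B3LYP-D3(BJ)/def2-SVP lowers the barrier, counted from the reactant at its lowest located minimum, by 1.1 kcal/mol. In electronic energy in the gas phase, the change from B3LYP-D3(BJ)/def2-SVP to PBE0-D3(BJ)/def2-SVP//B3LYP-D3(BJ)/def2-SVP lowers the barrier, counted from the reactant at its lowest located minimum, by 2.7 kcal/mol.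

What does a continuum around the molecule do to the count? Two models of one medium come first: going from the gas phase to a conductor-like polarizable continuum model of toluene at B3LYP-D3(BJ)/def2-SVP, in electronic energy, moves the barrier, counted from the reactant at its lowest located minimum, by 0.1 kcal/mol, which counts as about the same, and going from the gas phase to the SMD (solvation model based on density) continuum model of toluene at B3LYP-D3(BJ)/def2-SVP, in electronic energy, moves the barrier, counted from the reactant at its lowest located minimum, by 0.0 kcal/mol, which counts as about the same. A second medium comes in the same two models: going from the gas phase to a conductor-like polarizable continuum model of acetonitrile at B3LYP-D3(BJ)/def2-SVP, in electronic energy, moves the barrier, counted from the reactant at its lowest located minimum, by 0.2 kcal/mol, which counts as about the same, and going from the gas phase to the SMD (solvation model based on density) continuum model of acetonitrile at B3LYP-D3(BJ)/def2-SVP, in electronic energy, moves the barrier, counted from the reactant at its lowest located minimum, by 0.2 kcal/mol, which counts as about the same.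

Where does the step lead? The path shows a 0.8 kcal/mol reaction energy in electronic energy between the minima at the two ends of the path at B3LYP-D3(BJ)/def2-SVP in the gas phase. The calculation finds a 1.0 kcal/mol reaction energy in electronic energy between the minima at the two ends of the path at ωB97M-V/def2-TZVP//B3LYP-D3(BJ)/def2-SVP in the gas phase.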